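Bonds to make and break in `COC(=O)[C:4](/[CH:9]=[N:2]/c1cc(F)cc(F)c1)=[N+:3]=[N-:1]>>COC(=O)[c:4]1[cH:9][n:2](-c2cc(F)cc(F)c2)[n:1][n:3]1`: N2-N1 is the one that forms, and as drawn nothing breaks.

The step drawn here, read from left to right, is a ring closure of an alpha-diazoimine to a 1,2,3-triazole.

Reading the left side: N1 is the terminal nitrogen of the diazo group and carries the formal minus charge, while N3 is the inner nitrogen and carries the formal plus charge. That diazo group stands on C4, which also bears the ester group. C4 is bonded to C9, and C9 is double-bonded to N2, the imine nitrogen with the difluorophenyl ring on it. Follow the chain N1, N3, C4, C9, N2 and the two ends are the atoms of the new bond, so the drawn product has a ring of five atoms. N2-C9 drops to a single bond, and so does N3-C4. C9-C4 gains double-bond character. The ester group stays on C4, the aryl group stays on N2, and the formal charges are gone on the right side.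

Open questions for these notes: how high is the saddle point on the way to that ring, and how far does the number differ from level to level? What does the energy between the two sides look like at each level?

The saddle point and the minima on both sides were optimised at B3LYP-D3(BJ)/def2-SVP, and every other level here is a single point on those geometries. What follows is electronic energy at B3LYP-D3(BJ)/def2-SVP in the gas phase wherever nothing else is named, with each barrier counted from the reactant at its lowest located minimum.

Barriers now. The geometry's own level has a barrier of 7.7 kcal/mol in electronic energy above the reactant at its lowest located minimum at B3LYP-D3(BJ)/def2-SVP in the gas phase. With the same functional and the other basis set, on those same geometries, the calculation gives a barrier of 8.8 kcal/mol in electronic energy above the reactant at its lowest located minimum at B3LYP-D3(BJ)/def2-TZVP//B3LYP-D3(BJ)/def2-SVP in the gas phase. Another functional on the original basis set gives a barrier of 8.0 kcal/mol in electronic energy above the reactant at its lowest located minimum at PBE0-D3(BJ)/def2-SVP//B3LYP-D3(BJ)/def2-SVP in the gas phase. The next level has both a new functional and a new basis set, and it gives a barrier of 11.1 kcal/mol in electronic energy above the reactant at its lowest located minimum at M06-2X/6-31G(d)//B3LYP-D3(BJ)/def2-SVP in the gas phase. The last entry in this run is a barrier of 10.2 kcal/mol in electronic energy above the reactant at its lowest located minimum at ωB97X-D/6-311+G(d,p)//B3LYP-D3(BJ)/def2-SVP in the gas phase.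

Now the reaction energies, in the same run of levels. The geometry's own level has a reaction energy of -12.4 kcal/mol in electronic energy between the separate, relaxed molecules of the two sides at B3LYP-D3(BJ)/def2-SVP in the gas phase. The other basis set gives a reaction energy of -10.1 kcal/mol in electronic energy between the separate, relaxed molecules of the two sides at B3LYP-D3(BJ)/def2-TZVP//B3LYP-D3(BJ)/def2-SVP in the gas phase. The second functional gives a reaction energy of -17.8 kcal/mol in electronic energy between the separate, relaxed molecules of the two sides at PBE0-D3(BJ)/def2-SVP//B3LYP-D3(BJ)/def2-SVP in the gas phase. After that comes a reaction energy of -17.3 kcal/mol in electronic energy between the separate, relaxed molecules of the two sides at M06-2X/6-31G(d)//B3LYP-D3(BJ)/def2-SVP in the gas phase. The run closes with a reaction energy of -15.7 kcal/mol in electronic energy between the separate, relaxed molecules of the two sides at ωB97X-D/6-311+G(d,p)//B3LYP-D3(BJ)/def2-SVP in the gas phase.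

Last, back to the barrier, with each level held against the geometry's own. Set against B3LYP-D3(BJ)/def2-SVP, PBE0-D3(BJ)/def2-SVP//B3LYP-D3(BJ)/def2-SVP moves the barrier, counted from the reactant at its lowest located minimum, by 0.3 kcal/mol, which counts as about the same, both in electronic energy in the gas phase. Next in the order, set against B3LYP-D3(BJ)/def2-SVP, M06-2X/6-31G(d)//B3LYP-D3(BJ)/def2-SVP raises the barrier, counted from the reactant at its lowest located minimum, by 3.4 kcal/mol, both in electronic energy in the gas phase. And for the final level, set against B3LYP-D3(BJ)/def2-SVP, ωB97X-D/6-311+G(d,p)//B3LYP-D3(BJ)/def2-SVP raises the barrier, counted from the reactant at its lowest located minimum, by 2.5 kcal/mol, both in electronic energy in the gas phase.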